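On seeing `C=[C:7](C)[O:8]/[C:6](O)=[N:1]/O>>C=[C:7](C)[N:1](O)[C:6](O)=[O:8]`, the forecaster thought of a carbon that has to pass from one heteroatom to its neighbour across a single bridging atom. As drawn, C7 carries a methyl group, has a double bond to a methylene end and is bonded to O8 in the reactant. O8 and N1 both stand on C6, which also bears a hydroxyl group, and N1 bears a second hydroxyl group. In the same step C7-N1 forms and C7-O8 breaks, while C6-O8 rises to a double bond and C6-N1 drops to a single bond.

The forecaster pictured a transition state built on a four-membered ring of C7, O8, C6 and N1, with C7 bonded in part to both heteroatoms. The forecaster argued that this small ring would force tight angles at C6. It reasoned that C7 could not keep good overlap with both partners at once. Such a four-centred shift should therefore be intrinsically costly. The forecaster judged that the trigonal C7 could accept some positive character. The hydroxyl group on C6 was thought to ease positive charge at C6 through its lone pair. The hydroxyl group on N1 was thought to make the nitrogen a somewhat weaker nucleophile. These effects should offer limited relief, and the four-membered geometry should still set the height of the barrier. For the saddle point, the forecaster expected both C7-O8 and C7-N1 to be stretched, with the forming bond the longer of the two. The forecaster concluded that the saddle point would be central, close to neither the reactant nor the product.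

Turning to the calculation, the level is ωB97M-V/def2-TZVP//B3LYP-D3(BJ)/def2-SVP in the gas phase and the energies are given in electronic energy, unless something else is named; a barrier is counted from the minimum at the reactant end of the path. Along the reaction coordinate, the path runs in one stage, and the saddle point carries a single imaginary frequency of 617i cm-1. The height of that saddle point is the first thing to settle. The barrier in electronic energy above the minimum at the reactant end of the path in the gas phase, always with the saddle point and the minima on both sides as optimised at B3LYP-D3(BJ)/def2-SVP, comes to 44.6 kcal/mol at B3LYP-D3(BJ)/def2-SVP, 49.4 kcal/mol at M06-2X/def2-TZVP and 46.1 kcal/mol at ωB97M-V/def2-TZVP. With the last of these figures in view, the blind forecast of 41.0 kcal/mol for the barrier in electronic energy above the minimum at the reactant end of the path at ωB97M-V/def2-TZVP//B3LYP-D3(BJ)/def2-SVP in the gas phase came out 5.1 kcal/mol too low. The step as a whole has a reaction energy in electronic energy between the minima at the two ends of the path at ωB97M-V/def2-TZVP//B3LYP-D3(BJ)/def2-SVP in the gas phase that comes to -20.6 kcal/mol.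

The geometry comes next, starting with the bond that is lost. The path starts from a C7-O8 distance of 1.40 Å at the reactant end of the path, and the saddle point has a C7-O8 distance of 1.85 Å at the transition state. The forecast of 1.90 Å for C7-O8 came out 0.05 Å too long, which counts as a hit. On the nitrogen side, the product holds a C7-N1 distance of 1.42 Å at the product end of the path, and the saddle point has a C7-N1 distance of 1.97 Å at the transition state. The forecast of 2.00 Å for C7-N1 came out 0.03 Å too long, which counts as a hit. The motion across the saddle point gives a further view: of the stretching of the two forming and breaking bonds in the imaginary mode, C7-O8 makes up 75%, and of the stretching of the two forming and breaking bonds in the imaginary mode, C7-N1 makes up 25%.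

The electron distribution is the next question. By bond order is meant the Wiberg bond order in the IAO basis, by charge the IAO charge, at B3LYP-D3(BJ)/def2-SVP. The saddle point shows a C7-N1 bond order of 0.41 at the transition state and a C7-O8 bond order of 0.44. Around C6, the same structure has a C6-O8 bond order of 1.30 and a C6-N1 bond order of 1.42. The path starts with O8 with a charge of -0.33 e at the reactant end of the path and reaches O8 with a charge of -0.45 e at the transition state. For the nitrogen, the pair is N1 with a charge of -0.25 e at the reactant end of the path and N1 with a charge of -0.19 e at the transition state. For the carbon that moves, the pair is C7 with a charge of 0.22 e at the reactant end of the path and C7 with a charge of 0.25 e at the transition state.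

How far the bonds have come is the remaining question. C7-O8 stands at 53% of its change in bond order, and C7-N1 stands at 39% of its change in bond order. On average the two forming and breaking bonds stand at 46% of their change in bond order. The blind forecast that the transition state would be central holds: the saddle point is central.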